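In `CC(C)/[CH:9]=[S+:3]/[O-:1].c1csc([CH:8]=[CH2:5])n1>>CC(C)[C@@H:9]1[S:3][O:1][CH2:5][C@@H:8]1c1nccs1` the bonds to be made are C9-C8 and O1-C5, and nothing is broken outright: C9-S3 drops to a single bond and C8-C5 drops to a single bond. As drawn, from left to right, this step is a 1,3-dipolar cycloaddition of a sulfine (a thiocarbonyl oxide) to an alkene.

Start with the left-hand molecule, `CC(C)/[CH:9]=[S+:3]/[O-:1]`. Its C9 carries one hydrogen and an isopropyl group and is double-bonded to S3. S3 carries the formal positive charge and is singly bonded to O1, which carries the formal negative charge. The three atoms C9, S3 and O1 make a short chain, with a carbon at one end and an oxygen at the other.

The partner, `[CH2:5]=[CH:8]c1nccs1`, is a vinyl group on a thiazole ring. C8 is the inner vinyl carbon: it bears one hydrogen and is joined directly to the ring carbon that lies between the ring sulfur and the ring nitrogen. C5 is the methylene end of the vinyl group and bears two hydrogens. The sulfur of the thiazole ring is a different atom from S3 and carries no label.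

The new bonds join the ends of the chain to the ends of the vinyl group. C9, the carbon with the isopropyl group, forms a new bond to C8, the carbon with the thiazole ring. O1 forms a new bond to C5, the methylene end. The two substituted carbons thus end up as neighbours.

The product is `CC(C)[C@@H:9]1[S:3][O:1][CH2:5][C@@H:8]1c1nccs1`. Its new ring holds five atoms: one sulfur, one oxygen and three carbons. Going round it, the order is C9, S3, O1, C5, C8 and back to C9. The formal charges are gone from the drawing, and S3 and O1 remain joined, drawn with a single bond on both sides. In the product S3 has C9 as its carbon neighbour, with the isopropyl group on that carbon, while O1 has the methylene carbon C5. C9 and C8 each keep one hydrogen and are drawn with a defined configuration. The isopropyl group and the thiazole ring come through the drawing unchanged.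

At the saddle point the reacting atoms form a ring of five atoms, and the transition state is endo.

Counted from the complex of the two partners, the energies are electronic, at B3LYP-D3(BJ)/def2-SVP in the gas phase; how far a bond has come is measured by the share made of its change in Wiberg bond order from end to end of the path. 13.2 kcal/mol up to the saddle point, -28.9 kcal/mol from end to end of the path. The saddle point has C9-C8 at 2.36 Å (bond order 0.31) and O1-C5 at 1.94 Å (bond order 0.45). On the mean the two forming bonds have come 38% of their way at the saddle point; the 299 steps of its class computed alike show a median of 37%, eight of ten between 33% and 39%: this step lies at the upper edge of that span, within a point of its end. Halved at the median of their reaction energies, -30.6 kcal/mol, these steps show a median of 36% at the saddle points of the more downhill half and of 38% in the other half: in this class the bonds have come less far at the saddle points of the more downhill steps; this step is of the less downhill half. Three classes computed alike, in the order of their median reaction energies, each with that median and with the median of how far the bonds have come at its saddle points: a 1,3-dipolar cycloaddition of an azomethine ylide to an alkyne, 123 steps: -67.2 kcal/mol, 21%; this step's class, 299 steps: -30.6 kcal/mol, 37%; a retro-Diels-Alder loss of an alkyne from a 7-oxanorbornadiene to a furan, 90 steps: +11.2 kcal/mol, 60%. Within 4 points of the median of this step's class: there lie eight of ten or more of its steps, and so much a next step of the class has to allow for; less far the more downhill that next step is. The def2-SVP basis is too small for the bonds of oxidised sulfur. On the same geometries the more reliable ωB97M-V/def2-TZVP gives this step a barrier of 21.9 kcal/mol and a reaction energy of -24.7 kcal/mol. At ωB97M-V/def2-TZVP the median reaction energy for this step's class would be about -27 kcal/mol in place of -30.6 kcal/mol.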